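The bonds to make in `COC(=O)[C:3]#[N+:2][N-:7]C.C[C:8]#[C:5]c1cccnc1>>COC(=O)[c:3]1[n:2][n:7](C)[c:8](C)[c:5]1-c1cccnc1` are C3-C5 and N7-C8, and the drawing has no bond to break outright. The step drawn here, read from left to right, is a 1,3-dipolar cycloaddition of a nitrile imine to an alkyne.

The left-hand molecule, `C[N-:7][N+:2]#[C:3]C(=O)OC`, is the nitrile imine, built on a chain of three atoms: C3, N2 and N7. C3 is joined to N2 by a triple bond, N2 carries the formal plus charge and N7 carries the formal minus charge. The two ends of that chain, C3 and N7, are the atoms that take up new bonds. C3 bears a methyl ester group, attached through the carbonyl carbon, and N7 bears a methyl group. N2 has no substituent, only its two neighbours in the chain.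

The other molecule, `C[C:8]#[C:5]c1cccnc1`, is an alkyne with C5 and C8 as the two carbons of its triple bond. C8 bears a methyl group. C5 bears a pyridine ring, attached through a ring carbon that is one atom removed from the ring nitrogen.

The product, `COC(=O)[c:3]1[n:2][n:7](C)[c:8](C)[c:5]1-c1cccnc1`, is a pyrazole. Its new five-membered ring runs through C3, N2, N7, C8 and C5, and both triple bonds have become ring bonds. The ester on C3 now stands next to the pyridine ring on C5, the methyl on N7 stands next to the methyl on C8, and the formal charges are gone.

Barriers from the separated molecules, in electronic energy, in the gas phase, on geometries optimised at B3LYP-D3(BJ)/def2-SVP. 4.4 kcal/mol at B3LYP-D3(BJ)/def2-SVP, 8.1 kcal/mol at B3LYP-D3(BJ)/def2-TZVP: this step's barrier moves by +3.7 kcal/mol between the two. Eight of ten of the 112 steps of its class computed alike show a move between +2.0 kcal/mol and +3.6 kcal/mol, with a median of +2.5 kcal/mol: this step lies over the upper end of that span. Take the barrier at B3LYP-D3(BJ)/def2-SVP of a next step computed alike and add the median of its class; the barrier at B3LYP-D3(BJ)/def2-TZVP should lie within 1.1 kcal/mol of that: eight of ten or more of the counted steps lay inside. This step's own two misses: 3.7 kcal/mol with nothing added, 1.2 kcal/mol with the median added (6.9 kcal/mol against 8.1 kcal/mol); the second is outside the allowance. This step does not belong to the 112 steps counted.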